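`C[Si](C)(C)C/[N:1]=[C:7](\C)[N:3]=[N+:9]=[N-:6]`

Bonds to make and break: N1-N6 has to form, and nothing has to break outright. The whole change as drawn is `C[Si](C)(C)C/[N:1]=[C:7](\C)[N:3]=[N+:9]=[N-:6]>>C[Si](C)(C)C[n:1]1[c:7](C)[n:3][n:9][n:6]1`. One molecule goes in and one comes out, so everything happens within a single chain of atoms.

Reactant first: `C/C(N=[N+]=[N-])=N\C[Si](C)(C)C`, or with the atoms numbered, `C[Si](C)(C)C/[N:1]=[C:7](\C)[N:3]=[N+:9]=[N-:6]`. Walking along it: a trimethylsilyl group sits on a methylene carbon, and that methylene carbon sits on N1. N1 is double-bonded to C7. C7 carries a methyl group and is also single-bonded to N3. From N3 the chain runs on through N9 to N6, three nitrogens joined by two double bonds as drawn, with the formal plus charge on N9 and the formal minus charge on N6. So N1 and N6, the two atoms that meet, are the two ends of the stretch N1, C7, N3, N9, N6.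

Product: `Cc1nnnn1C[Si](C)(C)C`. It has a five-membered ring of one carbon and four nitrogens, and no formal charges are drawn on it. With labels it is `C[Si](C)(C)C[n:1]1[c:7](C)[n:3][n:9][n:6]1`, and going around the ring gives N1, C7, N3, N9, N6 and back to N1. Written with localised bonds, N1-C7 and N3-N9 each drop to a single bond and C7-N3 rises to a double bond.

Where the groups end up: the methylene carbon with its trimethylsilyl group stays on N1, now a ring nitrogen between C7 and N6. The methyl group stays on C7, now the ring carbon between N1 and N3. The two groups therefore sit on neighbouring ring atoms. N3, N9 and N6 carry no group at all. Silicon lies two bonds from N1 and is not among the reacting atoms. No atom joins or leaves, and no hydrogen moves: reactant and product are isomers.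

31 reactions that we have computed ourselves make up a card of this reaction's class: each, as drawn, an azide-tetrazole ring closure, each with a path that joins its two ends; all of them start from an acetimidoyl azide. A barrier counts from the minimum at the reactant end of the path; all energies are electronic, at ωB97M-V/def2-TZVP//B3LYP-D3(BJ)/def2-SVP in the gas phase. From 13.7 kcal/mol to 15.7 kcal/mol run the middle eight tenths of the card's barriers; the median of all is 15.1 kcal/mol. With each member left out in turn, the median of the others misses its barrier by 0.8 kcal/mol on the mean and comes within two kcal/mol for 97% of them. For this reaction the estimate, the median of the other members, is 15.1 kcal/mol. Computed for this reaction itself, the barrier is 13.7 kcal/mol. Among the card's barriers this one lies at the lower edge of the span that holds eight of ten. The estimate is 1.4 kcal/mol too high; this miss is larger than the card's mean error, 0.8 kcal/mol. At the saddle point, for N1-N6 eight of ten of the card's reactions have 2.13 Å to 2.19 Å, the card estimates 2.16 Å, and the calculation gives 2.18 Å. By how far its bonds have changed, this is an early transition state.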